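A: On seeing the structures, the forecaster thought of a four-centre shift. The reactant is `C=[CH:7][O:2][CH2:3][O:5]C(C)(C)O`, and it ends as `C=COC(C)(C)O` plus `C=O`.

B: Name the atoms for me.

A: O5 is the oxygen that carries the carbon with two methyl groups and a hydroxyl group. It starts on the methylene carbon C3. C3 is also bonded to O2, and O2 is bonded to the vinyl carbon C7. In the step C7-O5 forms, while C7-O2 breaks and C3-O5 breaks. The reacting atoms C7, O2, C3 and O5 form a ring of four atoms at the transition state.

B: What did the forecaster make of such a ring?

A: The forecaster reasoned that a shift through so tight a ring should be costly. It thought that the lone pairs on O2 could push toward C3 as O5 departs. The forecaster judged O5 to be a reasonable leaving group from C3, and it thought O5 a reasonable nucleophile toward C7. Those features were expected to soften the cost somewhat. The forecaster argued that charge separation would be disfavoured with no solvent around. It therefore expected a barrier that would be high without being extreme.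

B: And the geometry?

A: The forecaster pictured both partial bonds to O5 as stretched well beyond ordinary single bonds. It expected the breaking bond from C3 to be a little shorter than the forming bond to C7, because it mistakenly thought that the support from O2 should let the old bond survive longer into the shift, whereas such lone-pair donation weakens that bond. The transition state itself was expected to lie midway between the two ends.

B: Then let us take the new bond as the starting point. How close has O5 come to C7?

A: The optimised saddle point has C7-O5 measuring 1.62 Å at the transition state. For comparison, the finished enol ether shows C7-O5 measuring 1.37 Å at the product end of the path. On that distance, the blind forecast of 2.05 Å for C7-O5 at the transition state came out 0.43 Å too long.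

B: What about the bond that O5 is leaving?

A: It begins with C3-O5 measuring 1.40 Å at the reactant end of the path. The saddle point then has C3-O5 measuring 1.55 Å at the transition state. The forecast of 1.95 Å for C3-O5 came out 0.40 Å too long.

B: That leaves the third bond of the ring, from C7 to O2.

A: There the calculation finds that C7-O2 at the transition state, 1.83 Å, is longer than C3-O5, 1.55 Å.

B: Lengths are one gauge. How far have the bonds come by bond order?

A: A word on the terms: by bond order is meant the Wiberg bond order in the IAO basis, by charge the IAO charge, at B3LYP-D3(BJ)/def2-SVP. By that gauge, C7-O5 stands at 65% of its change in bond order at the transition state, and C7-O2 stands at 59% of its change in bond order. For the bond to the methylene carbon, C3-O5 stands at 26% of its change in bond order.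

B: Does the path show more than one phase?

A: Along the path the bonds change in one stage. Within it, along the path C3-O5 lags behind C7-O5.

B: And O2, which ends up in the carbonyl group?

A: Its link to C3 shows a bond order of 1.19 for C3-O2 at the transition state. The oxygen itself carries -0.32 e on O2 at the reactant end of the path and -0.53 e on O2 at the transition state.

B: Where does the saddle point stand overall?

A: The calculation answers with an average: on average the three forming and breaking bonds stand at 50% of their change in bond order. As to its place on the path, the blind forecast that the transition state would be central holds: this is a central transition state.

B: Now the energies. By what convention?

A: Here energies are given in electronic energy at M06-2X/def2-TZVP//B3LYP-D3(BJ)/def2-SVP in the gas phase, unless something else is named, and a barrier is counted from the minimum at the reactant end of the path. The two ends of the path are separated by a reaction energy of 17.2 kcal/mol in electronic energy between the minima at the two ends of the path at M06-2X/def2-TZVP//B3LYP-D3(BJ)/def2-SVP in the gas phase.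

B: How high is the climb?

A: The four-membered ring comes with a barrier in electronic energy above the minimum at the reactant end of the path at M06-2X/def2-TZVP//B3LYP-D3(BJ)/def2-SVP in the gas phase that comes to 73.5 kcal/mol. Set against this value, the blind forecast of 52.0 kcal/mol for the barrier in electronic energy above the minimum at the reactant end of the path at M06-2X/def2-TZVP//B3LYP-D3(BJ)/def2-SVP in the gas phase came out 21.5 kcal/mol too low.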